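`C1CC1[N+:7](=[CH2:2])[O-:3].C[C:4](C)=[N:5]CC#N`

N7 carries a cyclopropyl group and a positive charge, and it is bonded to two reacting atoms: the methylene carbon C2, through a double bond, and the oxygen O3, which bears the negative charge. In the second molecule the imine carbon C4 carries two methyl groups, and the imine nitrogen N5 carries a cyanomethyl group, whose cyano group stands one carbon away from N5. The whole reaction as drawn is `C1CC1[N+:7](=[CH2:2])[O-:3].C[C:4](C)=[N:5]CC#N>>C[C:4]1(C)[O:3][N:7](C2CC2)[CH2:2][N:5]1CC#N`.

As drawn, from left to right, this step is a 1,3-dipolar cycloaddition of a nitrone to an imine.

Two bonds form, C2-N5 and O3-C4, and these close a ring of five atoms in which N7 keeps its cyclopropyl group and C4 keeps both methyl groups. C2-N7 drops to a single bond. N5-C4 drops to a single bond. The oxygen O3 stays bonded to N7 in the drawn product, and the charges on N7 and O3 are gone there. The transition state in the calculation is exo.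

Here the level is B3LYP-D3(BJ)/def2-SVP in the gas phase, energies are told in electronic energy and a barrier is measured from the complex of the two partners, save where something else is named. Throughout, by bond order is meant the Wiberg bond order in the IAO basis. The atoms to look at are C2 and N5, then O3 and C4: in the calculation, the point at 2% of the stretch of the path in which the bonds change has an electronic energy at B3LYP-D3(BJ)/def2-SVP in the gas phase of 6.8 kcal/mol above the complex of the two partners, with 2.70 Å for C2-N5 (bond order 0.04), 2.47 Å for O3-C4 (0.06).

Where on the path does the transition state lie? The transition state is reached at 58% of the stretch of the path in which the bonds change. The climb to it comes out in the calculation as a barrier of 19.7 kcal/mol at B3LYP-D3(BJ)/def2-SVP in the gas phase, in electronic energy, above the complex of the two partners, and at the second level as a barrier of 20.5 kcal/mol at ωB97M-V/def2-TZVP//B3LYP-D3(BJ)/def2-SVP in the gas phase, in electronic energy, above the complex of the two partners.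

How far have the two forming bonds changed at that point, by their bond orders? The two forming bonds have made 45% of their change in bond order at the transition state, on average: by that measure (under 40% early, over 60% late) it is central; where it lies on the way, in per cent of the stretch, is another measure. Which of the two, O3-C4 or C2-N5, has come further there? At the transition state, O3-C4 and C2-N5 are about equally far along.

And along the whole path, do C2-N5 and O3-C4 change together or one after the other? Along the path O3-C4 and C2-N5 change together. Along the path the bonds change in one stage. Where in the stretch does each of the two reach the middle of its change? O3-C4 is half changed at 60% of the stretch of the path in which the bonds change, and C2-N5 is half changed at 63% of that stretch.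

The atoms to look at once more are C2, N5, O3 and C4, now beyond the transition state: in the calculation, the point at 76% of the stretch of the path in which the bonds change has an electronic energy at B3LYP-D3(BJ)/def2-SVP in the gas phase of 13.8 kcal/mol above the complex of the two partners, with 1.83 Å for C2-N5 (bond order 0.68), 1.77 Å for O3-C4 (0.65).

The path goes on beyond the point at 76% of that stretch: the energy there is still 26.6 kcal/mol above the minimum at the product end of the path. The step has a reaction energy of -12.8 kcal/mol at B3LYP-D3(BJ)/def2-SVP in the gas phase, in electronic energy, between the minima at the two ends of the path.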